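Student: What has to happen when a carbon-hydrogen bond of `[CH3:7]O` adds to the carbonyl group of `C[C:3](N)=[O:4]`, and how high is the hill?

Look at what sits around the reacting atoms. C7 is the carbon of methanol: it bears a hydroxyl group and hydrogens, one of them H7. C3 is the carbonyl carbon of the amide, bonded to a methyl group, an amino group and O4. In the product `C[C@@:3](N)([OH:4])[CH2:7]O`, C3 has four single bonds. Between the two drawings C7-C3 forms, H7-O4 forms, C7-H7 breaks, and C3-O4 drops to a single bond. The reacting atoms C7, H7, O4 and C3 close a ring of four atoms at the transition state.

A forecaster who saw only the structures expected a very high barrier for an addition through so tight a ring. The forecaster reasoned that donation from the amino group makes C3 a poorer electrophile and that this stabilisation would be given up in the product. It thought that the hydroxyl group on C7 and the basic amide oxygen would give back a part of that penalty. For the geometry, the forecaster pictured a hydroxymethyl fragment beside an amide that has all but taken up H7. It expected C7-H7 to be strongly stretched and H7-O4 to be close to its final length. From those stretches the forecaster inferred that C7-H7 would be further along than H7-O4.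

The saddle point and the energies are the RGD1 data set's: electronic energies at B3LYP-D3/TZVP in the gas phase, each side as the set optimised it, each molecule on its own. The set assigned the saddle point to this reaction with a trained classifier and reports no path followed from it at a DFT level. Bond orders (Wiberg, IAO basis) and IAO charges are ours, at B3LYP-D3(BJ)/def2-SVP on the set's geometries.

How do the three distances stand in the ring? The optimised saddle point has C7-C3 at 2.29 Å and H7-O4 at 1.16 Å and C7-H7 at 1.57 Å at the transition state. On the breaking bond, the forecast of 1.55 Å for C7-H7 was 0.02 Å too short, which counts as a hit. The forecast of 1.12 Å for H7-O4 was 0.04 Å too short, which counts as a hit.

Distances alone do not tell how far a bond has changed, and here the bond orders help. For the bond to carbon and the hydrogen's old bond: C7-C3 stands at 27% of its change in bond order, and C7-H7 stands at 70% of its change in bond order. H7-O4 stands at 52% of its change in bond order. Set beside the new carbon-carbon bond, H7-O4 is further along than C7-C3 at the transition state, and at the transition state, C7-C3 is less advanced than C7-H7. Now the two bonds to hydrogen: the blind forecast that C7-H7 would be further along than H7-O4 at the transition state has the numbers leaning in its favour: they put C7-H7 ahead, though not by enough on every measure for a firm call. As for where the whole picture stands between the two sides, the saddle point is central.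

Now the energies. The calculation finds a barrier above the separate reactants that comes to 76.8 kcal/mol. The blind forecast of 85.0 kcal/mol for the barrier was 8.2 kcal/mol too high. Comparing the two sides yields a reaction energy of 4.3 kcal/mol. For the way back there is a 72.5 kcal/mol reverse barrier above the product.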